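The first thought on seeing the structures goes to what is joined to what: `CCC/[C:3](C)=[S+:7]/[O-:6].FC(F)[C:5]#[CH:2]>>CCC[C@:3]1(C)[S:7][O:6][CH:2]=[C:5]1C(F)F`. The forecaster thought of one three-atom unit spanning C3, S7 and O6, with the alkyne carbons C5 and C2 as its counterpart.

As drawn, from left to right, this step is a 1,3-dipolar cycloaddition of a sulfine (a thiocarbonyl oxide) to an alkyne.

Partner A is `CCC/[C:3](C)=[S+:7]/[O-:6]`, which bears C3, O6 and S7, and partner B is `[CH:2]#[C:5]C(F)F`, which bears C2 and C5. As drawn, C3 carries a methyl group and a propyl group and is doubly bonded to S7. S7 carries the positive formal charge and O6 the negative one. C5 carries the difluoromethyl group, and C2 carries a hydrogen at the end of the triple bond. In the drawn product, C3, S7, O6, C2 and C5 make up a five-membered ring, with C3-C5 and O6-C2 as the two new bonds, C3-S7 now a single bond and a double bond between C2 and C5.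

How high should the barrier be? The forecaster reasoned that the stiff pi bonds of the alkyne would make it a poor reaction partner. The forecaster judged the sulfine to be only moderately reactive. It expected the methyl and propyl groups on C3 to raise the barrier somewhat. The forecaster thought the electron-poor alkyne would keep the barrier from climbing higher.

How long should the forming bonds be? The forecaster assumed both bonds would still be long at the saddle point. It expected the nucleophilic oxygen O6 to engage C2. The difluoromethyl group on C5 should make C2 the better site for that attack. The forecaster reasoned that the groups on C3 and C5 would hold C3-C5 noticeably longer than O6-C2.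

And the look of the saddle point? The forecaster pictured it sitting roughly midway along the path, with both forming bonds clearly engaged. It concluded that the transition state would be central.

Now the optimised geometry. The saddle point of the calculation has a C3-C5 distance of 2.40 Å at the transition state, and the path ends with a C3-C5 distance of 1.52 Å at the product end of the path. The blind forecast of 2.32 Å for C3-C5 at the transition state came out 0.08 Å too short, which counts as a hit. The other new bond stands at an O6-C2 distance of 1.98 Å, and the path ends with an O6-C2 distance of 1.34 Å at the product end of the path. For this bond, the blind forecast of 2.05 Å for O6-C2 at the transition state came out 0.07 Å too long, which counts as a hit.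

How far have the bonds come at that point? By bond order is meant the Wiberg bond order in the IAO basis, by charge the IAO charge, at B3LYP-D3(BJ)/def2-SVP. The saddle point has C3-C5 with a bond order of 0.27 at the transition state and O6-C2 with a bond order of 0.39. The three other bonds of the reacting ring show C3-S7 with a bond order of 1.35, C5-C2 with a bond order of 2.44 and S7-O6 with a bond order of 1.11. C3-C5 has covered 27% of the way to its product bond order, and O6-C2 has covered 34% of the way to its product bond order. The two forming bonds have made 30% of their change in bond order on average, and the calculation adds a synchronicity of 0.90 at the transition state. The blind forecast that the transition state would be central does not hold: this is an early transition state.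

Which way does charge move between the partners? Partner A has given up 0.08 e of charge at the transition state, and partner B has taken up 0.08 e of charge at the transition state. Partner A offers the HOMO of partner A at -6.3 eV at B3LYP-D3(BJ)/def2-SVP, and partner B offers the LUMO of partner B at -0.1 eV at B3LYP-D3(BJ)/def2-SVP. The gap from the HOMO of partner A to the LUMO of partner B at B3LYP-D3(BJ)/def2-SVP, 6.2 eV, is smaller than the gap from the HOMO of partner B to the LUMO of partner A at B3LYP-D3(BJ)/def2-SVP, 6.7 eV.

What remains is the energy. Barriers are counted from the separated molecules; unless something else is named they are given in electronic energy, in the gas phase, at ωB97M-V/def2-TZVP//B3LYP-D3(BJ)/def2-SVP. Across the whole step the calculation has a reaction energy of -53.3 kcal/mol in electronic energy between the separate, relaxed molecules of the two sides at ωB97M-V/def2-TZVP//B3LYP-D3(BJ)/def2-SVP in the gas phase. Surrounding media come next. Going from the gas phase to the SMD (solvation model based on density) continuum model of toluene at B3LYP-D3(BJ)/def2-SVP, in electronic energy, raises the barrier, counted from the separated molecules, by 1.9 kcal/mol. In the more demanding case of the two, going from the gas phase to the SMD (solvation model based on density) continuum model of acetonitrile at B3LYP-D3(BJ)/def2-SVP, in electronic energy, raises the barrier, counted from the separated molecules, by 3.4 kcal/mol. Then the climb itself, level by level. With the saddle point and the minima on both sides kept as optimised at B3LYP-D3(BJ)/def2-SVP, the barrier in electronic energy above the separated molecules in the gas phase comes to 10.6 kcal/mol at B3LYP-D3(BJ)/def2-SVP, 17.8 kcal/mol at B3LYP/6-31G(d), 20.1 kcal/mol at B3LYP-D3(BJ)/def2-TZVP, 18.9 kcal/mol at ωB97X-D/6-311+G(d,p) and 21.5 kcal/mol at ωB97M-V/def2-TZVP. The blind forecast of 21.0 kcal/mol for the barrier in electronic energy above the separated molecules at ωB97M-V/def2-TZVP//B3LYP-D3(BJ)/def2-SVP in the gas phase came out 0.5 kcal/mol too low, which counts as a hit.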